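`C[C:1]#[N+:5][CH-:4]/[C:6](C)=[N:9]/c1ccc(C(F)(F)F)cc1`

Which bonds have to be made and broken among C1, N5, C4, C6 and N9 in `C[C:1]#[N+:5][CH-:4]/[C:6](C)=[N:9]/c1ccc(C(F)(F)F)cc1>>C[c:1]1[n:5][cH:4][c:6](C)[n:9]1-c1ccc(C(F)(F)F)cc1`? The step drawn here, read from left to right, is a ring closure of a C-imidoyl nitrile ylide to an imidazole. One bond forms, C1-N9, and no bond breaks outright; the other three changes are changes of bond order, on C1-N5, C4-C6 and C6-N9.

What does the reactant look like? Its backbone is an open chain of five atoms, read in the sequence C1, N5, C4, C6, N9. C1 carries a methyl group and is joined to N5 by a triple bond. N5 bears the formal positive charge. C4 is the next atom along; it carries one hydrogen and the formal negative charge, and a single bond ties it to C6. C6 carries the second methyl group and a double bond to N9. And what sits on N9? A phenyl ring with a trifluoromethyl group para to the nitrogen.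

Where do you look for the new bond? At the two ends of the chain, C1 and N9. C1-N9 forms, and a five-membered ring closes. C6-N9 drops to a single bond. C4-C6 rises to a double bond. C1-N5 goes from a triple bond to a double bond as drawn. What is new in `C[c:6]1[cH:4][n:5][c:1](C)[n:9]1-c1ccc(C(F)(F)F)cc1`? You now have the imidazole ring, with N9 bonded to both C1 and C6 and still bearing its aryl group, and both formal charges are gone.

Geometries from B3LYP-D3(BJ)/def2-SVP; on them electronic energies in the gas phase, barriers from the reactant at its lowest located minimum. This step's barrier is 1.2 kcal/mol at B3LYP-D3(BJ)/def2-SVP and 1.6 kcal/mol at B3LYP-D3(BJ)/def2-TZVP: it moves by +0.4 kcal/mol. Its class, 40 steps computed alike, has a median of +0.4 kcal/mol for that change, with eight of ten from -0.1 kcal/mol to +0.7 kcal/mol: this step lies inside that span. A small median move, +0.4 kcal/mol: what counts on a next step of this class computed alike is the allowance, 0.5 kcal/mol around the barrier at B3LYP-D3(BJ)/def2-SVP with the median added: it held in eight of ten or more of these steps. For this step too the sum came within the allowance: 1.6 kcal/mol, 0.0 kcal/mol from its barrier at B3LYP-D3(BJ)/def2-TZVP; without the median added the miss is 0.4 kcal/mol; this step is itself among the 40 steps counted.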